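Start from the bonds to be made and broken, and find them by their atom labels in this reaction: `O=[C:5]=[CH:1]Br.CCO[CH:3]=[CH2:8]>>CCO[C@H:3]1[C:5](=O)[C@@H:1](Br)[CH2:8]1`. The step drawn here, read from left to right, is a [2+2] cycloaddition of a ketene with an alkene to a cyclobutanone. What are you looking at? On the left stand two molecules: the ketene `O=[C:5]=[CH:1]Br`, which is bromoketene, and the alkene `CCO[CH:3]=[CH2:8]`, which is ethyl vinyl ether. On the right stands one molecule, the four-membered ring ketone `CCO[C@@H:3]1[CH2:8][C@H:1](Br)[C:5]1=O`. Which bonds are new on the product side? C1-C8 forms, joining the ketene's bromine-bearing carbon to the methylene end of the alkene. C5-C3 forms as well, joining the central carbon of the ketene to the alkene carbon that carries oxygen. And what is gone? The two double bonds between the reacting carbons: C1-C5 drops to a single bond, and C3-C8 drops to a single bond. What sits at the reacting atoms? You find bromine and one hydrogen on C1, the ethoxy group and one hydrogen on C3, two hydrogens on C8, and the carbonyl oxygen on C5. The product is drawn with a defined configuration at C1 and at C3. In this class two molecules become one; for both reaction energies the reactant side's energy is taken off the product side's: a difference between the separate, relaxed molecules of the two sides; the level is B3LYP-D3(BJ)/def2-SVP in the gas phase, for geometries and harmonic frequencies too. The electronic reaction energy of this step, -28.0 kcal/mol, becomes -24.4 kcal/mol with zero-point energy: the correction amounts to +3.6 kcal/mol. Zero-point energy is what vibrations hold even at absolute zero; two molecules end as one, so free motion has turned into further vibrations, and the product side holds more zero-point energy. Class aside, over 22,029 computed steps in which two molecules become one, none larger than 28 non-hydrogen atoms, the middle one of the corrections is +4.5 kcal/mol; four in five stay between +3.4 kcal/mol and +5.6 kcal/mol; for a step whose class is not counted, that gives: electronic reaction energy plus 4.5 kcal/mol, margin 1.1 kcal/mol. That margin comes from the classes counted, most of them cycloadditions, and holds less often outside them. Counting this class alone, 85 steps give a median correction of +4.1 kcal/mol, four in five between +3.5 kcal/mol and +5.0 kcal/mol; this step lies inside that range. Knowing the class sharpens the estimate: add 4.1 kcal/mol to the electronic reaction energy of a further step to reach the one with zero-point energy, margin 0.9 kcal/mol, as far as that range reaches from the median; both margins are on the correction between the two kinds of energy, neither on the level's own error. The coarser rule, worked on this step, gives -23.5 kcal/mol where the calculation has -24.4 kcal/mol: 0.9 kcal/mol apart, inside the coarser rule's margin of 1.1 kcal/mol. The class's rule on this step: -28.0 kcal/mol plus 4.1 kcal/mol gives -23.9 kcal/mol, 0.5 kcal/mol from the computed -24.4 kcal/mol, inside the class's margin of 0.9 kcal/mol; the nearer estimate is the class's.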